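What does the transition state look like in `C[C:5]1(C)[CH:4]=[CH:8][CH:7]=[C:9](c2cccc(Cl)c2)[S:3]1>>C[C:5](C)=[CH:4]/[CH:8]=[CH:7]\[C:9](c1cccc(Cl)c1)=[S:3]`, and how high is the barrier to it?

Seeing only these structures, the forecaster thought that S3-C5 was a relatively weak, long carbon-sulfur single bond. The step drawn here, read from left to right, is a six-electron ring opening of a 2H-thiopyran, in which the bond from sulfur to the saturated ring carbon breaks, to an open-chain thiocarbonyl compound with a cis middle double bond. Let us read the drawing slowly before any numbers come in. The sulfur ring on the left has six members, five carbons and one sulfur. S3 is bonded to C5 and to C9. C5 is the saturated ring carbon and carries two methyl groups, while C9 carries the meta-chlorophenyl group. C4 and C8 share a double bond, and so do C7 and C9. On the right that ring is gone, as S3-C5 breaks. S3-C9 rises to a double bond, as do C5-C4 and C8-C7, while C4-C8 and C7-C9 each drop to a single bond. The molecule has become an open chain with the thiocarbonyl group at one end and the two methyl groups at the other.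

The forecaster expected S3-C5 to be clearly stretched at the transition state, with the ring still recognisably cyclic. The forecaster argued that the two methyl groups on C5 should help the double bond developing at that end. It reasoned that the meta-chlorophenyl group on C9 should lower the energy of the thiocarbonyl end through conjugation. Against these two points, the forecaster thought that the open form should lie above the closed ring. It reasoned that bond breaking should be well on by the transition state while the thiocarbonyl group should be only partly formed. It concluded that the transition state should be central. From all this it inferred a height for the barrier and a length for S3-C5.

Now for the calculation, one question at a time. By bond order is meant the Wiberg bond order in the IAO basis, by charge the IAO charge, at B3LYP-D3(BJ)/def2-SVP. Start with the path as a whole. Along the path the bonds change in one stage.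

Next, take the breaking bond. The optimised structures have S3-C5 measuring 1.86 Å at the reactant end of the path and S3-C5 measuring 2.63 Å at the transition state. The forecast of 2.45 Å for S3-C5 is 0.18 Å shorter than the calculated value.

How far have the bonds come at the saddle point? Here the calculation shows an S3-C5 bond order of 0.28 and an S3-C9 bond order of 1.47. Along the carbon chain stand a C5-C4 bond order of 1.45 and a C8-C7 bond order of 1.44. Beside them come a C4-C8 bond order of 1.37 and a C7-C9 bond order of 1.34. S3-C5 has covered 73% of the way to its product bond order. The blind forecast that the transition state would be central does not hold: this is a late transition state.

As for charge, the calculation places 0.14 e on S3 at the reactant end of the path and -0.10 e on S3 at the transition state. The other end of that bond shows -0.01 e on C5 at the reactant end of the path and 0.14 e on C5 at the transition state.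

That leaves the energy. Energies are given in electronic energy at ωB97M-V/def2-TZVP//B3LYP-D3(BJ)/def2-SVP in the gas phase, unless something else is named, and a barrier is counted from the reactant at its lowest located minimum. Between the two sides of the step stands a reaction energy in electronic energy between the separate, relaxed molecules of the two sides at ωB97M-V/def2-TZVP//B3LYP-D3(BJ)/def2-SVP in the gas phase that comes to 17.7 kcal/mol. The climb to the transition state comes out as a barrier of 31.6 kcal/mol in electronic energy above the reactant at its lowest located minimum at ωB97M-V/def2-TZVP//B3LYP-D3(BJ)/def2-SVP in the gas phase. The blind forecast of 28.0 kcal/mol for the barrier in electronic energy above the reactant at its lowest located minimum at ωB97M-V/def2-TZVP//B3LYP-D3(BJ)/def2-SVP in the gas phase lies 3.6 kcal/mol under the calculated value.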